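`[CH:6]#[N+:4][CH2-:2].COC[C:5]#[CH:1]>>COC[C:5]1=[CH:1][CH:6]=[N:4][CH2:2]1`

`[CH:6]#[N+:4][CH2-:2].FC(F)(F)c1ccc([C:5]#[CH:1])cc1>>FC(F)(F)c1ccc([C:5]2=[CH:1][CH:6]=[N:4][CH2:2]2)cc1`

The two reactions shown share their class: either one, taken from left to right as drawn, is a 1,3-dipolar cycloaddition of a nitrile ylide to an alkyne.

Start with what stays the same in both reactions, because that is what a chemist checks for when comparing two schemes. The methoxymethyl member and the 4-(trifluoromethyl)phenyl member use the same nitrile ylide, a chain of C6, N4 and C2. C6 carries one hydrogen and a triple bond to the positively charged N4, and C2 is a methylene end with the negative charge. Both alkynes are terminal: C1 carries one hydrogen and a triple bond to C5.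

The left-hand side of each reaction has these two separate molecules. The right-hand side has one molecule with a five-membered ring, running from C5 through C1, C6, N4 and C2 and back to C5. Two bonds are new there: C6-C1 forms and C2-C5 forms. Nothing is cut off, and the ring keeps every atom of both partners. Each triple bond is gone, though: C1-C5 is drawn double in the ring, and so is the carbon-nitrogen link between C6 and N4. The two formal charges are gone as well.

The changed group sits on C5, an atom whose bonds change, on both sides of each reaction. In the methoxymethyl member, C5 is joined to the methylene carbon of the group, and the ether oxygen stands one atom along from there. In the 4-(trifluoromethyl)phenyl member, C5 is joined to a carbon of the benzene ring, and the trifluoromethyl group stands on the ring carbon opposite that one.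

A reaction energy is, for both members, the difference between the separate, relaxed molecules of the two sides, left-hand side subtracted from right-hand side; the reaction energies compared are electronic ones, for the gas phase; reactants and products keep the structures optimised at B3LYP-D3(BJ)/def2-SVP, at whichever level their energy is computed; lower means further towards the negative; at 1.0 kcal/mol or less apart, two reaction energies are too close to call.

The methoxymethyl member has a reaction energy of -88.8 kcal/mol at B3LYP/def2-SVP, the 4-(trifluoromethyl)phenyl member one of -87.7 kcal/mol: the methoxymethyl member is lower in reaction energy by 1.1 kcal/mol.

At B3LYP-D3(BJ)/def2-SVP, -94.3 kcal/mol is computed as the reaction energy of the methoxymethyl member, -93.6 kcal/mol as that of the 4-(trifluoromethyl)phenyl member, 0.7 kcal/mol from each other: no lower member is named.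

The 4-(trifluoromethyl)phenyl member's reaction energy less the methoxymethyl member's equals the energy of an exchange on paper, in which the 4-(trifluoromethyl)phenyl member's reaction runs forwards and the methoxymethyl member's backwards.

Between B3LYP/def2-SVP and B3LYP-D3(BJ)/def2-SVP the shifts in reaction energy are -5.5 kcal/mol for the methoxymethyl member, -5.9 kcal/mol for the 4-(trifluoromethyl)phenyl member; the difference reads +1.1 kcal/mol at B3LYP/def2-SVP and +0.7 kcal/mol at B3LYP-D3(BJ)/def2-SVP and so changes by 0.4 kcal/mol.

Within the class (330 counted pairs from 305 reactions), a reaction energy shifts by 7.0 kcal/mol in the median, a difference by 0.7 kcal/mol (sizes only); eight in ten differences change by 1.4 kcal/mol at most; a lower member is named at B3LYP/def2-SVP in 218 pairs; at B3LYP-D3(BJ)/def2-SVP that member stays lower in 161, gives way in 1, and the call is too close in 56; the pairs counted for the class include this pair.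

In the case of one more pair from this class, the difference at B3LYP/def2-SVP serves as the estimate at B3LYP-D3(BJ)/def2-SVP, to within 1.4 kcal/mol eight times out of ten; in 161 of the 218 ranked pairs the lower member stays the same; single reaction energies are shifted at least twice as much, 7.0 kcal/mol against 0.7 kcal/mol in the median; what is measured is the change of level, not the error of either level.

In this pair the difference changes by 0.4 kcal/mol, within the rule's 1.4 kcal/mol; and a ranking is possible at B3LYP/def2-SVP (the methoxymethyl member lower) but not at B3LYP-D3(BJ)/def2-SVP.

How often such an estimate holds was counted on some computed cases of the class; for further cases it may hold less often.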